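Start with the groups in `C/[N:6]=[C:9](C)/[CH:1]=[C:3](/C)[O:7][C:2](=O)C1CC1>>C[N:6](/[C:9](C)=[CH:1]\[C:3](C)=[O:7])[C:2](=O)C1CC1`. N6 is an imine nitrogen: it bears a methyl group and is double-bonded to C9, which carries a methyl group of its own. C9 is joined to C1, a carbon with one hydrogen, and C1 is double-bonded to C3. C3 holds a methyl group and O7. O7 links to C2, the carbonyl carbon of an ester, and C2 carries a cyclopropyl group. So the reactant is an enol ester with an imine at the other end of its carbon chain, and the two atoms to watch are N6 and C2.

What happens: the acyl group moves from oxygen to nitrogen, as N6-C2 forms and O7-C2 breaks in the same step. Along the chain, N6-C9 drops to a single bond, C9-C1 rises to a double bond, C1-C3 drops to a single bond and C3-O7 rises to a double bond. In the product N6 is an amide nitrogen, bearing the acyl carbon C2, and O7 is the oxygen of a ketone at C3.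

Of this reaction's class 36 reactions are computed by us and summarised on a card (the numbers of one class's reactions, counted together); each is, as drawn, a 1,5-shift of an acyl group from oxygen to nitrogen; they all start from a 3-(methylimino)prop-1-enyl carboxylate, carbonate, carbamate or thiocarbonate, a 3-(methylimino)prop-1-enyl acetate with a group at position 2, a 3-iminoprop-1-enyl acetate with a carbon group other than methyl on nitrogen, or a 3-(methylimino)prop-1-enyl carboxylate with methyl at position 1 (the carbon that bears oxygen) and a carbon group at position 3 (the imine carbon). A barrier counts from the minimum at the reactant end of the path; all energies are electronic, at ωB97M-V/def2-TZVP//B3LYP-D3(BJ)/def2-SVP in the gas phase. The card's barriers have a median of 10.2 kcal/mol; eight of ten lie between 7.3 kcal/mol and 15.5 kcal/mol. As an estimate for a member left out, the median of the others has a mean absolute error of 2.1 kcal/mol; for 58% of the members it lies within two kcal/mol. The estimate for this reaction is 10.3 kcal/mol: the median of the members beside it. Calculated, this reaction's barrier is 7.4 kcal/mol. Held against the range that eight in ten of the card's barriers fill, this barrier lies at its lower edge, within 0.1 kcal/mol of that end. The estimate is 2.9 kcal/mol too high; this miss is larger than the card's mean error, 2.1 kcal/mol. At the saddle point, N6-C2 spans 1.83 Å to 1.88 Å over the card's middle eight tenths, is estimated at 1.84 Å and calculated at 1.88 Å; O7-C2 spans 1.50 Å to 1.60 Å over the card's middle eight tenths, is estimated at 1.55 Å and calculated at 1.51 Å.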